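I start with the drawing, `C[N:6]1C[CH:8]=[C:5](O)[C:9]1=[O:3]>>C[N:6]1C[CH:8]1[C:5](O)=[C:9]=[O:3]`. The reactant `C[N:6]1C[CH:8]=[C:5](O)[C:9]1=[O:3]` is a ring of five atoms. N6 carries a methyl group. On one side N6 is bonded to the carbonyl carbon C9, which bears O3. On the other side it is bonded to a methylene group, and that methylene is joined to C8. C5 carries a hydroxyl group and sits between C8 and C9. I commit to that map.

Now the product, `C[N:6]1C[CH:8]1[C:5](O)=[C:9]=[O:3]`. N6, the methylene carbon and C8 make a ring of three atoms. C5 keeps its hydroxyl group and hangs outside that ring, with C9 and O3 beyond it. N6-C8 forms. N6-C9 breaks. C5-C8 drops to a single bond. C9-C5 rises to a double bond. At the saddle point the reacting atoms N6, C9, C5 and C8 form a ring of four atoms.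

What would one expect from the structures alone? The forecaster reasoned that the reactant is well stabilised, with the nitrogen lone pair shared into the carbonyl group and the enol conjugated to it. It reasoned that the product gives all of this up for a small ring and a reactive cumulated end, so the step should cost much energy. The forecaster concluded that the barrier should exceed ordinary pericyclic ones and that the transition state should be late. The forecaster argued that N6-C9 would have to stretch before nitrogen could swing over to C8, so the cleavage should come before the closure. It thought that no intermediate and no second event would appear, so the path should run in one stage.

Now I walk the path. Two conventions come with me: barriers are counted from the minimum at the reactant end of the path; unless something else is named they are given in electronic energy, in the gas phase, at B3LYP-D3(BJ)/def2-SVP. Also, bond orders are Wiberg bond orders in the IAO basis.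

I look at nitrogen and its two carbon partners at the reactant end: at 1% of the stretch of the path in which the bonds change the electronic energy at B3LYP-D3(BJ)/def2-SVP in the gas phase is 18.4 kcal/mol above the minimum at the reactant end of the path, with N6-C8 at 2.35 Å (bond order 0.03), N6-C9 at 1.42 Å (1.07).

Next I want the top, with the same two distances in view: at 49% of that stretch the energy is 98.4 kcal/mol, with N6-C8 at 1.80 Å (bond order 0.58), N6-C9 at 1.65 Å (0.67). Where is the saddle point? In the calculation, the transition state lies at 49% of the stretch of the path in which the bonds change. On its position, the blind forecast that the transition state would be late does not hold: judged by how far the bond changes have come, the transition state is central.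

How high is it? The geometry level yields a 98.4 kcal/mol barrier in electronic energy above the minimum at the reactant end of the path at B3LYP-D3(BJ)/def2-SVP in the gas phase. A single point on the same geometry gives a 98.1 kcal/mol barrier in electronic energy above the minimum at the reactant end of the path at ωB97M-V/def2-TZVP//B3LYP-D3(BJ)/def2-SVP in the gas phase. As to the height, the blind forecast of 65.0 kcal/mol for the barrier in electronic energy above the minimum at the reactant end of the path at B3LYP-D3(BJ)/def2-SVP in the gas phase lies 33.4 kcal/mol under the calculated value.

Which of nitrogen's two bonds moves when? I take them one by one: N6-C8 reaches half of its change at 47% of the stretch of the path in which the bonds change, and N6-C9 reaches half of its change at 53% of that stretch. Concerning the sequence, the blind forecast that N6-C9 would change before N6-C8 along the path has the numbers leaning against it: they put N6-C8 ahead, though not by enough on every measure for a firm call.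

I finish at the product end, again watching nitrogen: at 99% of the stretch of the path in which the bonds change the electronic energy at B3LYP-D3(BJ)/def2-SVP in the gas phase is 75.8 kcal/mol above the minimum at the reactant end of the path, with N6-C8 at 1.45 Å (bond order 0.95), N6-C9 at 2.31 Å (0.11).

One question is left, the number of events along the way. The blind forecast that the path would run in one stage holds: along the path the bonds change in one stage.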